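`Cc1ccc([N:1]=[N+:3]=[N-:4])cc1.O=[N+]([O-])[CH:8]=[CH2:2]`

Five atoms make up the ring in which the bonds change, three nitrogens, N1, N3 and N4, and two carbons, C2 and C8, as the reaction shows: `Cc1ccc([N:1]=[N+:3]=[N-:4])cc1.O=[N+]([O-])[CH:8]=[CH2:2]>>Cc1ccc([N:1]2[N:3]=[N:4][CH2:2][C@H:8]2[N+](=O)[O-])cc1`. The step drawn here, read from left to right, is a 1,3-dipolar cycloaddition of an azide to an alkene.

In the azide, N1 carries a benzene ring with a methyl group para to it, N3 bears the formal positive charge and N4 the formal negative charge. In the alkene, C8 carries the nitro group and one hydrogen, while C2 is the methylene end. Two bonds form, N1-C8 and N4-C2, and they close the ring of the drawn product, which runs N1, N3, N4, C2, C8 and back to N1. N1 and C8 are the ring atoms that carry substituents other than hydrogen in that product. The drawing also demands changes among the existing bonds: N1-N3 drops to a single bond, and C8-C2 drops to a single bond. The formal charges on N3 and N4 are gone from the drawn product, where these two nitrogens are joined by a double bond. C8 becomes a stereocentre, drawn with one configuration.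

This discussion keeps to what one computed path can show: where the reacting atoms stand, what the energy is along the way, and where the transition state lies. Two conventions apply to all that comes. Unless something else is named, an energy here is an electronic energy at B3LYP-D3(BJ)/def2-SVP in the gas phase and a barrier is counted from the complex of the two partners. The bond orders are of Wiberg's kind, in the IAO basis.

The atoms to watch are the two pairs that must bond, N1 with C8 and N4 with C2. Once 26% of the stretch of the path in which the bonds change lies behind, the electronic energy at B3LYP-D3(BJ)/def2-SVP in the gas phase has come to 13.7 kcal/mol above the complex of the two partners; N1-C8 measures 2.35 Å (bond order 0.14), N4-C2 measures 2.21 Å (0.22).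

Where along this stretch does the transition state lie? The transition state is reached at 44% of the stretch of the path in which the bonds change. How high does it stand? The calculation finds a barrier that comes to 16.8 kcal/mol above the complex of the two partners, in electronic energy at B3LYP-D3(BJ)/def2-SVP in the gas phase. Beside that figure stands a barrier that comes to 20.9 kcal/mol above the complex of the two partners, in electronic energy at ωB97M-V/def2-TZVP//B3LYP-D3(BJ)/def2-SVP in the gas phase. Is this transition state early or late? At the transition state the two forming bonds stand, on average, at 37% of their change in bond order; under 40% counts as early and over 60% as late, so it is early; the per cent of the stretch measures something else, the place on the way. The path runs in one stage.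

Beyond the transition state, the same pairs, N1 with C8 and N4 with C2, are the ones to read again. Once 97% of the stretch of the path in which the bonds change lies behind, the electronic energy at B3LYP-D3(BJ)/def2-SVP in the gas phase has come to 11.5 kcal/mol below the complex of the two partners; N1-C8 measures 1.57 Å (bond order 0.90), N4-C2 measures 1.49 Å (0.98). At 97% of that stretch the path is not yet at its end: the energy there lies 10.3 kcal/mol above the minimum at the product end of the path. The step as a whole has a reaction energy that comes to -21.8 kcal/mol between the minima at the two ends of the path, in electronic energy at B3LYP-D3(BJ)/def2-SVP in the gas phase.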